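A: Take what the forecaster could see: the structures, the bonds that change and the setting of the calculation, with no number from it. The step as drawn is `CC1(C)[C@H]2C[C@@H]1C[C@H]([C@@H]2C)[N:3](CCC[CH2:1][Br:8])Cc1ccoc1>>C1CC[CH2:1][N+:3]1(Cc1cocc1)[C@H]1[C@H](C)[C@@H]2C[C@@H](C2(C)C)C1.[Br-:8]`.

B: What can be read off that drawing?

A: In the neutral reactant, N3 carries a ring carbon of the bicyclic framework, a methylene bearing a furan ring, and a four-carbon chain. That chain ends in C1, which bears Br8. The product has a five-membered ring around a positively charged nitrogen, and bromide stands apart as an anion. N3-C1 forms and C1-Br8 breaks. As drawn, the step is a ring closure in which an amine displaces bromide from its own chain.

B: What did the forecaster make of the energy?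

A: The forecaster reasoned that a neutral molecule must separate charge here. In the gas phase it expected no stabilisation of the developing ions. Bromide should be a good leaving group, and C1 should be an unhindered primary carbon. The forecaster thought the large framework and the furan-bearing group could help carry the positive charge on nitrogen.

B: And what should work against the step?

A: The two substituents on N3 should make it less accessible. The tether should keep N3, C1 and Br8 away from a straight line.

B: What did it picture for the transition state?

A: The forecaster pictured a late structure resembling an ion pair. It reasoned that the carbon-bromine bond must stretch far before the charges attract each other enough. It expected the forming N3-C1 bond to be well developed and to stay clearly longer than its final value.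

B: Now the calculation. What stands behind its numbers?

A: The origin of the energies and geometries is a neural network potential, OrbMol v2. Counting starts at the starting minimum, in gas-phase electronic energy.

B: How do the two sides compare, and how high is the step?

A: The balance of the step is a reaction energy of 1.0 kcal/mol, from the first minimum to the last, with the products together as an ion pair. For the step itself the computation returns a 26.1 kcal/mol barrier. The blind guess of 24.0 kcal/mol for the barrier came out 2.1 kcal/mol too low. The path started from one initial conformer.

B: What about the forming bond?

A: GFN2-xTB yielded the bond orders, of Wiberg's kind. The saddle point has a bond order of 0.33 for N3-C1 in the transition structure. The product has an N3-C1 distance of 1.52 Å in the path's last minimum, and the computed saddle point shows N3-C1 measuring 2.05 Å at the transition state. The forecast of 2.03 Å for N3-C1 was 0.02 Å too short.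

B: And the breaking bond, C1-Br8?

A: The saddle point carries a bond order of 0.54 for C1-Br8. By both bond orders, it lies earlier than the late structure that the forecaster pictured. The reactant has C1-Br8 at 1.95 Å at the path's reactant end, and the saddle point has C1-Br8 measuring 2.53 Å in the transition structure. The forecast of 2.58 Å for C1-Br8 ended up 0.05 Å too long. The potential mimics ωB97M-V with def2-TZVPD. The uphill reaction energy belongs to the gas phase. A polar solvent stabilises the ammonium and bromide ions, and there such a ring closure runs downhill.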